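I start from the drawing: `c1c(C(N(C[CH:5]=[CH2:6])c2c(cc(N/C(=N/[C@@H](C)c3ccc(F)cc3)S)c[c:7]2)OCC)=O)c(F)ccc1>>[CH:5]1[CH2:6][c:7]2c(c(cc(N/C(S)=N/[C@H](c3ccc(cc3)F)C)c2)OCC)N(C1)C(c1c(cccc1)F)=O`. C7 is the radical carbon of the aryl ring. The ring carbon next to it bears a nitrogen. That nitrogen carries the allyl group and the fluorobenzoyl group. An ethoxy group sits on the next ring carbon beyond. C5 and C6 are the alkene carbons of the allyl group, and C6 is its terminal methylene.

I settle what must change. One bond forms: C6-C7. C6-C5 becomes single, and C5 carries the radical in the product. In kind, the step is a six-membered ring closure by an aryl radical onto an allyl group.

What would the structures lead one to expect? The forecaster reasoned that aryl radicals are very reactive and that the addition should release much energy. It expected an early transition state with a long forming bond. The forecaster thought the short tether must bend for the radical orbital to reach C6. That bending should put the barrier somewhat above that of an intermolecular addition. The forecaster also reasoned that the tether should compress the forming bond slightly.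

Now I go to the transition state. The optimised structure shows C6-C7 of length 2.34 Å at the saddle point, and the product has C6-C7 at 1.51 Å in the path's last minimum. The blind guess of 2.25 Å for C6-C7 in the transition state was 0.09 Å too short. For the alkene bond I set three pictures side by side: a C6-C5 distance of 1.32 Å at the path's start, a C6-C5 distance of 1.34 Å at the transition state and a C6-C5 distance of 1.49 Å at the product end of the path.

I need energies now, and barriers start from the starting minimum, as gas-phase electronic energy. The neural network potential OrbMol v2 supplied energies and structures.

I take the height of the climb: the calculation shows a barrier of 4.3 kcal/mol. The blind guess of 8.0 kcal/mol for the barrier ended up 3.7 kcal/mol too high. One question remains, the balance of the step. Its balance is a reaction energy of -39.1 kcal/mol, from one end of the path to the other. A single initial conformer underlies the barrier. The potential was fitted to ωB97M-V/def2-TZVPD.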